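In `CCC[C@@:1]1(C)[CH2:9][N:5]1[N:4]=O>>CCC[C:1](C)=[CH2:9].O=[N+:4]=[N-:5]`, which of the two ring bonds to N5 lets go first? As drawn, from left to right, this step is a cheletropic loss of nitrous oxide from an N-nitrosoaziridine. Start with the drawing. The ring has three atoms: C1, C9 and N5. C1 carries a methyl group and a propyl chain, C9 is a plain methylene end with two hydrogens, and N5 carries the nitroso group through N4. The two ring carbons are unlike, yet both have to part from the same nitrogen. C1-N5 breaks and C9-N5 breaks. C1-C9 rises to a double bond, and N5-N4 rises to a double bond. The right side of the arrow holds the alkene and nitrous oxide.

Do the two breaking bonds stretch in step, or does the one at the carbon with the two groups run out in front? How much of the new bonding is in place by the top of the path? Charges are IAO charges and bond orders are Wiberg bond orders in the IAO basis, at B3LYP-D3(BJ)/def2-SVP.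

The starting ring has C1-N5 measuring 1.45 Å at the reactant end of the path and C9-N5 measuring 1.44 Å. How do those bonds look at the top of the path? The calculation then has 2.06 Å for C1-N5 and 1.58 Å for C9-N5 at the transition state. In terms of bond order, C1-N5 has covered 61% of the way to its product bond order, while C9-N5 has covered 18% of the way to its product bond order. Along the path C9-N5 lags behind C1-N5. The bond order of C1-N5 at the transition state, 0.36, is smaller than that of C9-N5, 0.78. And the two bonds gaining order? The same structure holds a C1-C9 bond order of 1.16 at the transition state and an N5-N4 bond order of 1.51.

Where does this point lie between the ring and the products? The transition state is early, and the two breaking bonds have made 39% of their change in bond order on average at the transition state. Is there a pause somewhere along the way, or does it all go in one motion? Along the path the bonds change in one stage. Which bond does the moving at the top? The motion across the saddle point has a single imaginary frequency of 296i cm-1, and C1-N5 makes up 77% of the stretching of the two breaking bonds in the imaginary mode.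

Where does the charge go as C1 and N5 part? The ring starts with a charge of 0.14 e on C1 at the reactant end of the path and a charge of -0.12 e on N5. Next to those stand a charge of 0.19 e on C1 at the transition state and a charge of -0.26 e on N5.

What remains for a chemist planning around this compound is the cost of the climb and where the step ends. What follows is electronic energy at ωB97M-V/def2-TZVP on geometries from B3LYP-D3(BJ)/def2-SVP in the gas phase wherever nothing else is named, with each barrier counted from the minimum at the reactant end of the path. The climb comes out as a barrier in electronic energy above the minimum at the reactant end of the path at ωB97M-V/def2-TZVP//B3LYP-D3(BJ)/def2-SVP in the gas phase that comes to 23.5 kcal/mol. The step closes with a reaction energy in electronic energy between the minima at the two ends of the path at ωB97M-V/def2-TZVP//B3LYP-D3(BJ)/def2-SVP in the gas phase that comes to -24.7 kcal/mol.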